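`CC(=O)N(C)[C:1](=[CH2:4])[N-:5][N+:9]#[C:7]C`

Which bonds have to be made and broken among C1, C4, N5, N9 and C7? You read that off the two sides of the step as drawn: `CC(=O)N(C)[C:1](=[CH2:4])[N-:5][N+:9]#[C:7]C>>CC(=O)N(C)[C:1]1=[N:5][N:9]=[C:7](C)[CH2:4]1`.

The step drawn here, read from left to right, is a 1,5-electrocyclisation of an N-vinyl nitrile imine.

Take the left side. You have one open-chain molecule with two formal charges, a minus on N5 and a plus on N9. C7 is joined to N9 by a triple bond, and C1 is joined to C4 by a double bond, which makes C4 a methylene end. And the right side? You have one molecule with no formal charges and a five-membered ring of C1, N5, N9, C7 and C4.

Which bond is new? C7-C4 forms, and it closes the ring. Which bonds are gone? None of the links between atoms breaks outright; what you see instead are changes of drawn bond order. C1-C4 drops to a single bond. N5-C1 rises to a double bond. C7-N9 drops to a double bond.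

What sits at the reacting atoms? C1 carries an amide nitrogen, and that nitrogen bears a methyl group and an acetyl group. C7 carries a methyl group. C4 carries two hydrogens.

The geometries, the harmonic frequencies and the energies all come from one level, B3LYP-D3(BJ)/def2-SVP in the gas phase; for both reaction energies the reactant side's energy is taken off the product side's: a difference between the reactant and the product, each at its lowest located minimum; throughout this class one molecule becomes another; free energies are for ideal gases at 298.15 K, each species at 1 atm. A correction of +4.7 kcal/mol leads from this step's reaction energy of -45.6 kcal/mol in electronic energy to -40.9 kcal/mol in free energy. Zero-point energy and thermal enthalpy give +0.9 kcal/mol of the correction, the entropy term +3.8 kcal/mol. Whatever the class, over 14,077 computed steps in which one molecule becomes another, the largest with 26 non-hydrogen atoms, around a median of 0.0 kcal/mol, four in five of the corrections lie from -1.7 kcal/mol to +2.8 kcal/mol; without a class to go by, the estimate is the electronic reaction energy itself, give or take 2.8 kcal/mol. The 133 steps counted for this class have their median correction at +3.5 kcal/mol, and four in five of the corrections lie between +2.4 kcal/mol and +4.0 kcal/mol; the step told here stands over that range. The reaction energy in free energy of a further step of this class is estimated by its electronic reaction energy plus 3.5 kcal/mol, the margin being 1.1 kcal/mol, as far as that range reaches from the median; it is the correction's spread that the margin measures: how accurate the reaction energy is at this level is another matter. Worked on this step, the rule by the count of molecules keeps -45.6 kcal/mol; computed: -40.9 kcal/mol; 4.7 kcal/mol apart, outside the count's margin of 2.8 kcal/mol. By the class's rule the estimate is -45.6 kcal/mol plus 3.5 kcal/mol, or -42.1 kcal/mol: a gap of 1.2 kcal/mol to the computed -40.9 kcal/mol, outside that rule's margin of 1.1 kcal/mol; on this step the class's rule is the closer of the two. With the geometries unchanged, a better level, ωB97M-V/def2-TZVP, gives this step an electronic reaction energy of -54.8 kcal/mol.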